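The step as drawn is `CC(=O)O[C:3]1=[CH:8][C:6](=[O:10])[C:5](=[O:1])[O:4]1>>CC(=O)O[C:3]([CH:8]=[C:6]=[O:10])=[O:4].[C-:5]#[O+:1]`. The step drawn here, read from left to right, is a loss of carbon monoxide from a furan-2,3-dione to an alpha-oxoketene. In the five-membered ring of the dione, C3 carries an acetoxy group, is bonded to the ring oxygen O4 and is double-bonded to C8, and C8 bears one hydrogen. C8 is joined to C6, a ketone carbon with its oxygen O10. C6 is joined to C5, a carbonyl carbon with its oxygen O1, and C5 closes the ring through O4, which makes C5 the carbonyl carbon of a cyclic ester. The two carbonyl groups are neighbours. Two bonds break, O4-C5 and C5-C6, and both belong to C5. C5 and O1 become free carbon monoxide, in which C5-O1 rises to a triple bond. O4-C3 rises to a double bond, giving a carbonyl group on C3 beside the acetoxy group. C8-C3 drops to a single bond and C6-C8 rises to a double bond, and C6 with O10 forms the ketene end of an open chain running from C3 through C8 to C6. Barriers are told in electronic energy, at B3LYP-D3(BJ)/def2-SVP; a solvent model enters by single points alone, on the geometries optimised in the gas phase; a barrier is counted from the reactant at its lowest located minimum. The barrier of this step is 21.4 kcal/mol in the gas phase, 22.7 kcal/mol in a conductor-like polarizable continuum model of toluene: a change of +1.3 kcal/mol. Across the 368 steps counted in this class, eight of ten shifts lie from +0.9 kcal/mol to +2.0 kcal/mol, around a median of +1.7 kcal/mol; this step is one of the counted; it lies within that span. As for a further step of this class, the barrier in the conductor-like model of toluene is estimated as the one in the gas phase plus 1.7 kcal/mol; the margin on that is 0.8 kcal/mol (so far does the span reach from its median); no error of a continuum model is in that margin, only the spread of the shift. Carried out on this step, the rule gives 21.4 kcal/mol plus 1.7 kcal/mol, that is 23.1 kcal/mol; the calculation in the conductor-like model of toluene gives 22.7 kcal/mol; the gap, 0.4 kcal/mol, lies inside the margin; with nothing added the gap would be 1.3 kcal/mol.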